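`CC(=O)/[CH:1]=[N+:9](\C)[CH2-:8].CO[C:2](C)=[CH2:6]`

Two bonds have to be made, C1-C6 and C8-C2, and the drawing marks none as broken. Take nothing on trust and read the reaction itself: `CC(=O)/[CH:1]=[N+:9](\C)[CH2-:8].CO[C:2](C)=[CH2:6]>>CO[C@:2]1(C)[CH2:8][N:9](C)[C@H:1](C(C)=O)[CH2:6]1`.

The left-hand molecule is a chain of three atoms, C1, N9 and C8. N9 carries a formal positive charge and C8 a formal negative one. N9 is drawn double-bonded to C1 and also holds a methyl group, while C1 holds the carbonyl group that stays out of the drawn changes. The alkene has its double bond between C2 and C6. C2 carries a methoxy group and a methyl group, and C6 is a methylene end.

Now check the right-hand side, atom by atom. C2 is joined to C8, C8 to N9, N9 to C1, C1 to C6, and C6 to C2. C6-C2 drops to a single bond, and so does C1-N9. C2 keeps its methoxy group and its methyl group, and N9 keeps its methyl group. The product as drawn holds a five-membered ring with one nitrogen in it, and it carries no formal charge.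

As drawn, from left to right, this step is a 1,3-dipolar cycloaddition of an azomethine ylide to an alkene. Along the path the bonds change in one stage. The transition state in this calculation is exo, and s-cis at the carbonyl group on C1. Endo and exo go by the alkene's methyl group here, and not by its ether group.

Heights need a stated reference: unless something else is named, barriers are counted from the complex of the two partners and given in electronic energy, in the gas phase, at B3LYP-D3(BJ)/def2-SVP. The bond orders are of Wiberg's kind, in the IAO basis.

How far apart are C1 and C6, and C8 and C2, on the climb? Once 24% of the stretch of the path in which the bonds change lies behind, the electronic energy at B3LYP-D3(BJ)/def2-SVP in the gas phase has come to 14.8 kcal/mol above the complex of the two partners; C1-C6 measures 2.60 Å (bond order 0.13), C8-C2 measures 2.40 Å (0.16).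

Where does the transition state lie? The transition state lies at 42% of the stretch of the path in which the bonds change.

How high is that saddle point? The calculation finds an 18.1 kcal/mol barrier at B3LYP-D3(BJ)/def2-SVP in the gas phase, in electronic energy, above the complex of the two partners. Beside it stands a 19.0 kcal/mol barrier at ωB97M-V/def2-TZVP//B3LYP-D3(BJ)/def2-SVP in the gas phase, in electronic energy, above the complex of the two partners.

And the two forming bonds at that saddle point, how far have they come? At the transition state the two forming bonds stand, on average, at 35% of their change in bond order; under 40% counts as early and over 60% as late, so it is early; the per cent of the stretch measures something else, the place on the way.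

Past the barrier, what do C1-C6 and C8-C2 measure? Once 76% of the stretch of the path in which the bonds change lies behind, the electronic energy at B3LYP-D3(BJ)/def2-SVP in the gas phase has come to 1.1 kcal/mol below the complex of the two partners; C1-C6 measures 2.07 Å (bond order 0.70), C8-C2 measures 1.68 Å (0.86). At 76% of that stretch the path is not yet at its end: the energy there lies 31.8 kcal/mol above the minimum at the product end of the path. The calculation assigns the step a reaction energy of -32.9 kcal/mol at B3LYP-D3(BJ)/def2-SVP in the gas phase, in electronic energy, between the minima at the two ends of the path. On the same geometries the more reliable ωB97M-V/def2-TZVP gives this step a reaction energy of -44.2 kcal/mol.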